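I have this step in front of me, `c1ccc([C:9]#[N+:1][N-:8][C:2](c2ccoc2)=[O:4])cc1>>c1ccc(-[c:9]2[o:4][c:2](-c3ccoc3)[n:8][n:1]2)cc1`: which bonds have to change, and what stands on each reacting atom?

The step drawn here, read from left to right, is a ring closure of an N-acyl nitrile imine to a 1,3,4-oxadiazole.

Start with the bond to be made, C9-O4; the drawing breaks no bond outright, and the other changes are changes of drawn order. C2-O4 is the carbonyl double bond of the reactant, and it drops to a single bond in the product. N8-C2 is a single bond in the reactant, and it rises to a double bond in the product. C9-N1 is drawn triple in the reactant; in the product, written with alternating single and double bonds, it is a double bond.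

Now take the molecules. The reactant is one open-chain molecule, and both ends of the new bond belong to it. C9 carries a phenyl group. N1 bears the formal positive charge, N8 bears the formal negative charge, and the two nitrogens are bonded to each other. C2 is the carbonyl carbon on N8, and besides O4 it carries a furan ring, attached through a beta carbon of that ring. The product is neutral as drawn, with no formal charges. It has a ring of five atoms, running C9, N1, N8, C2, O4, with O4 bridging C9 and C2.

Each barrier stands above the reactant at its lowest located minimum; the geometries are those optimised in the gas phase, and a solvent model enters by single-point energies on them; the level is B3LYP-D3(BJ)/def2-SVP throughout, and the kind of energy is electronic.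

From the gas phase to a conductor-like polarizable continuum model of acetonitrile this step's barrier goes from 6.5 kcal/mol to 8.1 kcal/mol, and the shift is +1.6 kcal/mol.

Among the steps counted for the class, 134 in all, a median shift of +1.5 kcal/mol is found, and a span of +0.6 kcal/mol to +1.9 kcal/mol for eight of ten; this step, itself counted, lies within that span.

With a further step of the class in view, add 1.5 kcal/mol to the value in the gas phase, and the result estimates that step's barrier in the conductor-like model of acetonitrile; the margin on that is 0.9 kcal/mol (so far does the span reach from its median); such a margin leaves the continuum model's own error aside; more than half of the median shift is margin here (0.9 kcal/mol of 1.5 kcal/mol): the direction carries to a further step, the size much less so.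

Carried out on this step, the rule gives 6.5 kcal/mol plus 1.5 kcal/mol, that is 8.0 kcal/mol, and the calculation in the conductor-like model of acetonitrile has 8.1 kcal/mol; the two lie 0.1 kcal/mol apart, inside the margin; without the 1.5 kcal/mol of the rule the gap is 1.6 kcal/mol.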